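For `CCC[C@H:3]([CH3:4])[O:7][C:6](SC)=[S:2]>>CCC[CH:3]=[CH2:4].CS[C:6](=[O:7])[SH:2]`, which bonds change, and how high is the barrier?

The ring in which the bonds change has six atoms at the saddle point: going round, S2, C6, O7, C3, C4 and H4, with H4 closing the ring onto S2. To see how that ring comes about, read the reactant, `CCC[C@H:3]([CH3:4])[O:7][C:6](SC)=[S:2]`, atom by atom. S2 is joined to C6 by a double bond. C6 also carries O7 and a methylsulfanyl group, and that group stands outside the ring and keeps its bonds. O7 links C6 to C3. C3 is the stereocentre of the reactant: it bears O7, a propyl group, one hydrogen and C4. C4 is a methyl carbon, and H4 is one of its three hydrogens.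

Now read the two products. In `CCC[CH:3]=[CH2:4]`, C3 and C4 share a double bond, C3 carries one hydrogen, C4 carries two, and the stereocentre is gone. In `CS[C:6](=[O:7])[SH:2]`, C6 carries a double bond to O7, and the former H4 now sits on S2.

Walk round the ring with that in mind. H4-C4 breaks, and C3-O7 breaks. C3 and C4 have each given up one bond, and C4-C3 rises to a double bond. O7 is then bound to C6 alone, and O7-C6 rises to a double bond. C6 keeps four bonds, and C6-S2 drops to a single bond. S2 thus has a valence free for the former H4, and H4-S2 forms. One bond forms, two break and three change their order, all in the same step.

That leaves the height of the barrier.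

No structure was relaxed in a solvent: each number there rests on single points at the gas-phase geometries and is set against the gas phase; energies are electronic, at B3LYP-D3(BJ)/def2-SVP, the barrier counted from the minimum at the reactant end of the path; 0.5 kcal/mol or less counts as about the same.

For this saddle point the calculation finds a barrier of 30.9 kcal/mol in the gas phase.

Acetonitrile lowers the barrier by 2.4 kcal/mol in the conductor-like model and lowers it by 2.2 kcal/mol in SMD.

Toluene lowers the barrier by 1.3 kcal/mol in the conductor-like model and lowers it by 1.0 kcal/mol in SMD.

In the conductor-like model the barrier comes out 1.1 kcal/mol lower in acetonitrile than in toluene.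

By charge is meant the IAO charge.

The named atoms are, as drawn, S2 and C6 of the carbon-sulfur double bond, O7 next to them, C3 and C4 of the carbon chain, and H4 on C4; at these atoms H4-S2 forms, H4-C4 breaks, C3-O7 breaks, C4-C3 rises to a double bond, O7-C6 rises to a double bond and C6-S2 drops to a single bond.

The named atoms bear 0.25 e more charge, whatever its sign, at the transition state than at the reactant end of the path.

Of every 100 steps computed alike whose named atoms bear over 0.10 e more charge, signs aside, at the transition state, acetonitrile in the conductor-like model lowers the barrier in 64, leaves it about the same in 20 and raises it in 16: this step is one of the 64 with the lower barrier; in SMD acetonitrile lowers this step's barrier.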